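In `CO[CH:6]=[C:3]=O.CC(C)[C:5](C)=[C:9]=O>>CO[C@H:6]1[C:3](=O)[C@@:5](C)(C(C)C)[C:9]1=O`, the bonds to make are C6-C9 and C3-C5, and the bonds to take from double to single are C6-C3 and C5-C9; no bond breaks outright. As drawn, from left to right, this step is a [2+2] cycloaddition of two ketenes to a cyclobutane-1,3-dione.

Left-hand molecule first: `CO[CH:6]=[C:3]=O`. Its ketene unit runs from C6 through C3 to an oxygen. C6 is the terminal carbon and carries a hydrogen and a methoxy group. C3 is the central carbon, double-bonded to C6 on one side and to its oxygen on the other. The right-hand molecule, `C[C:5](=[C:9]=O)C(C)C`, has the same unit, with C5 as the terminal carbon and C9 as the central one. C5 has no hydrogen: it carries a methyl group and an isopropyl group. C9 has a double bond to its oxygen.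

Now the pairing, which is crosswise. C6-C9 forms, joining the terminal carbon of the methoxy ketene to the central carbon of the other ketene. C3-C5 forms, joining the central carbon of the methoxy ketene to the terminal carbon of the other. C6-C3 drops to a single bond. C5-C9 drops to a single bond.

What is new in `CO[C@H:6]1[C:3](=O)[C@@:5](C)(C(C)C)[C:9]1=O` is a four-membered carbon ring that runs C6, C3, C5, C9 and back to C6. C3 and C9 stand across the ring from each other as ketone carbons. C6 bears its hydrogen and methoxy group on a drawn stereocentre, and C5 is a drawn stereocentre with four carbon substituents.

Geometries from B3LYP-D3(BJ)/def2-SVP; on them electronic energies in the gas phase, barriers from the separated molecules. From B3LYP-D3(BJ)/def2-SVP to ωB97M-V/def2-TZVP this step's barrier goes from 12.2 kcal/mol to 18.5 kcal/mol: by +6.3 kcal/mol. The class's own record, 99 steps computed alike: a median move of +4.6 kcal/mol, eight of ten from +3.6 kcal/mol to +5.9 kcal/mol: this step lies over the upper end of that span. The barrier at B3LYP-D3(BJ)/def2-SVP with the class's median added came within 1.3 kcal/mol of the barrier at ωB97M-V/def2-TZVP in eight of ten or more of these steps: allow for as much on a next step of the class. For this step the sum did not come within the allowance: 16.8 kcal/mol, 1.7 kcal/mol from its barrier at ωB97M-V/def2-TZVP; with nothing added the two barriers lie 6.3 kcal/mol apart; this step is one of the 99 steps counted.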